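How high is the barrier of this step, when one saddle point seems to carry several different numbers?

Let us begin with the drawing: `c1ccc([C:8]#[N+:4][S-:6])cc1.C=CC[CH:2]=[CH2:3]>>C=CC[C@H:2]1[C:8](c2ccccc2)=[N:4][S:6][CH2:3]1`. A phenyl ring sits on C8, and C8 is joined through N4 to S6. S6 bears the negative formal charge and N4 the positive one. In the other molecule C2 carries the allyl chain, which ends in a second carbon-carbon double bond, and C3 is a bare methylene end. C8-C2 and S6-C3 are the two new bonds, C8-N4 drops from a triple to a double bond, and C2-C3 drops to a single bond. The product holds a five-membered ring.

The step drawn here, read from left to right, is a 1,3-dipolar cycloaddition of a nitrile sulfide to an alkene.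

Before any calculation, the structures invited a forecast. The forecaster reasoned that an alkene with only an alkyl substituent would offer the dipole a moderate frontier orbital match. The forecaster thought that the orientation drawn would be the electronically less preferred one. The forecaster judged the dipole to be intrinsically reactive. The forecaster reasoned that two new sigma bonds would replace a carbon-carbon pi bond and the weak bonding of the dipole. It thought the dipole a high-energy species from the start.

Now we need a convention for the count. What follows is electronic energy at ωB97M-V/def2-TZVP on geometries from B3LYP-D3(BJ)/def2-SVP in the gas phase, with each barrier counted from the separated molecules, wherever nothing else is named. For the saddle point the calculation finds a barrier that comes to 9.4 kcal/mol in electronic energy above the separated molecules at ωB97M-V/def2-TZVP//B3LYP-D3(BJ)/def2-SVP in the gas phase. The blind forecast of 19.0 kcal/mol for the barrier in electronic energy above the separated molecules at ωB97M-V/def2-TZVP//B3LYP-D3(BJ)/def2-SVP in the gas phase came out 9.6 kcal/mol too high.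

Keep the same saddle point and climb the ladder of energy kinds. The next rung holds a barrier that comes to 10.3 kcal/mol in electronic energy with zero-point energy above the separated molecules at ωB97M-V/def2-TZVP//B3LYP-D3(BJ)/def2-SVP in the gas phase. Then comes a barrier that comes to 9.8 kcal/mol in enthalpy above the separated molecules at ωB97M-V/def2-TZVP//B3LYP-D3(BJ)/def2-SVP in the gas phase. The free-energy rung holds a barrier that comes to 22.4 kcal/mol in free energy (harmonic, 1 atm) above the separated molecules at ωB97M-V/def2-TZVP//B3LYP-D3(BJ)/def2-SVP in the gas phase.

The treatment of low modes after Grimme gives each vibration an entropy between that of a harmonic oscillator and that of a free rotor, closer to the rotor the softer the vibration, while zero-point energy and enthalpy stay harmonic. With that treatment the saddle point stands at a barrier that comes to 23.2 kcal/mol in free energy (low modes after Grimme, 1 atm) above the separated molecules at ωB97M-V/def2-TZVP//B3LYP-D3(BJ)/def2-SVP in the gas phase. A switch of standard state brings a barrier that comes to 20.5 kcal/mol in free energy (harmonic, 1 M) above the separated molecules at ωB97M-V/def2-TZVP//B3LYP-D3(BJ)/def2-SVP in the gas phase. The same switch under the Grimme treatment brings a barrier that comes to 21.3 kcal/mol in free energy (low modes after Grimme, 1 M) above the separated molecules at ωB97M-V/def2-TZVP//B3LYP-D3(BJ)/def2-SVP in the gas phase.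

All of these start from the separated molecules. The two partners can also meet in a complex, and that gives a second zero. From the complex the calculation reaches a barrier that comes to 15.9 kcal/mol in electronic energy above the complex of the two partners at ωB97M-V/def2-TZVP//B3LYP-D3(BJ)/def2-SVP in the gas phase. The free-energy count from that zero gives a barrier that comes to 18.3 kcal/mol in free energy (harmonic, 1 atm) above the complex of the two partners at ωB97M-V/def2-TZVP//B3LYP-D3(BJ)/def2-SVP in the gas phase. Counted from the complex of the two partners the barrier in electronic energy at B3LYP-D3(BJ)/def2-SVP in the gas phase is 8.4 kcal/mol higher than counted from the separated molecules. Keep basis-set superposition in mind: with a double-zeta basis, partners that sit close use each other's basis functions, so the complex and the saddle point both come out a few kcal/mol too low relative to the separated molecules.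

Last, let us see where the step leads. The path shows a -45.4 kcal/mol reaction energy in electronic energy between the minima at the two ends of the path at ωB97M-V/def2-TZVP//B3LYP-D3(BJ)/def2-SVP in the gas phase. The step has a -36.1 kcal/mol reaction energy in electronic energy between the minima at the two ends of the path at B3LYP-D3(BJ)/def2-SVP in the gas phase. The calculation also holds a -52.8 kcal/mol reaction energy in electronic energy between the separate, relaxed molecules of the two sides at ωB97M-V/def2-TZVP//B3LYP-D3(BJ)/def2-SVP in the gas phase. The blind forecast of -45.0 kcal/mol for the reaction energy in electronic energy between the separate, relaxed molecules of the two sides at ωB97M-V/def2-TZVP//B3LYP-D3(BJ)/def2-SVP in the gas phase came out 7.8 kcal/mol too high.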